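Question: for the ring closure of `CN=[N+]=[N-]` with `C#CB(OC)OC`, how does the computed barrier differ from one level of theory to another when the geometries are kept as they are?

Start from the structures as drawn. In the azide `C[N:4]=[N+:2]=[N-:6]`, N4 carries a methyl group and is joined to the central N2, which bears the formal positive charge; the terminal N6 bears the formal negative charge. In the alkyne `COB(OC)[C:3]#[CH:9]`, C3 carries a boron atom with two methoxy groups, and C9 carries only a hydrogen. The product `COB(OC)[c:3]1[n:4](C)[n:2][n:6][cH:9]1` is a five-membered ring. To reach it, N4-C3 forms and N6-C9 forms, so the methylated nitrogen ends up next to the boron-bearing carbon. The whole step is `C[N:4]=[N+:2]=[N-:6].COB(OC)[C:3]#[CH:9]>>COB(OC)[c:3]1[n:4](C)[n:2][n:6][cH:9]1`.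

The saddle point and the minima on both sides of it were optimised at B3LYP-D3(BJ)/def2-SVP in the gas phase; each other level is a single point on these geometries. How high is the barrier at the geometry's own level, and what does each other level do to it? As a convention, what follows is electronic energy at B3LYP-D3(BJ)/def2-SVP in the gas phase wherever nothing else is named, with each barrier counted from the complex of the two partners.

The shifts come before the barriers. For the dispersion term by itself, at B3LYP-D3(BJ)/def2-SVP, in electronic energy, the D3(BJ) dispersion term lowers the barrier, counted from the complex of the two partners, by 1.1 kcal/mol. Staying with the same basis set, in electronic energy in the gas phase, the change from B3LYP-D3(BJ)/def2-SVP to PBE0-D3(BJ)/def2-SVP//B3LYP-D3(BJ)/def2-SVP lowers the barrier, counted from the complex of the two partners, by 1.1 kcal/mol. Next, in electronic energy in the gas phase, the change from B3LYP-D3(BJ)/def2-SVP to M06-2X/6-311+G(d,p)//B3LYP-D3(BJ)/def2-SVP raises the barrier, counted from the complex of the two partners, by 5.7 kcal/mol. With the same basis set as that one, in electronic energy in the gas phase, the change from B3LYP-D3(BJ)/def2-SVP to ωB97X-D/6-311+G(d,p)//B3LYP-D3(BJ)/def2-SVP raises the barrier, counted from the complex of the two partners, by 4.7 kcal/mol. Finally, in electronic energy in the gas phase, the change from B3LYP-D3(BJ)/def2-SVP to ωB97X-D/def2-TZVP//B3LYP-D3(BJ)/def2-SVP raises the barrier, counted from the complex of the two partners, by 5.9 kcal/mol.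

What is released between the two ends of the path? At the geometry's own level the calculation finds a reaction energy in electronic energy between the minima at the two ends of the path at B3LYP-D3(BJ)/def2-SVP in the gas phase that comes to -66.6 kcal/mol.

Now the barriers themselves: with the saddle point and the minima on both sides kept as optimised at B3LYP-D3(BJ)/def2-SVP, the barrier in electronic energy above the complex of the two partners in the gas phase comes to 18.3 kcal/mol at B3LYP-D3(BJ)/def2-SVP, 19.4 kcal/mol at B3LYP/def2-SVP, 24.0 kcal/mol at M06-2X/6-311+G(d,p), 17.3 kcal/mol at PBE0-D3(BJ)/def2-SVP, 23.0 kcal/mol at ωB97X-D/6-311+G(d,p) and 24.2 kcal/mol at ωB97X-D/def2-TZVP.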